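The question is what each molecule in `[CH2:7]=[O+:5][O-:9].Brc1ccc([CH:4]=[CH2:2])cc1>>Brc1ccc([C@H:4]2[O:9][O:5][CH2:7][CH2:2]2)cc1` is, and which bonds between the labelled atoms are new or gone on the product side. A para-bromophenyl group sits on C4, and C2 is the unsubstituted methylene end of the vinyl group. C7 is a methylene carbon at one end of a three-atom chain, O5 stands in the middle of that chain with a formal positive charge, and O9 stands at its other end with a formal negative charge. The step drawn here, read from left to right, is a 1,3-dipolar cycloaddition of a carbonyl oxide to an alkene. On the left stand two molecules: the parent carbonyl oxide `[CH2:7]=[O+:5][O-:9]` and para-bromostyrene `[CH2:2]=[CH:4]c1ccc(Br)cc1`, an alkene with an aryl group on one of its carbons. On the right stands one molecule, `Brc1ccc([C@@H:4]2[CH2:2][CH2:7][O:5][O:9]2)cc1`, a saturated five-membered ring of three carbons and two adjacent oxygens, with the para-bromophenyl group on one ring carbon. Two bonds form: C7-C2 links the carbon of the carbonyl oxide to the methylene end of the alkene, and O9-C4 links the terminal oxygen to the aryl-bearing carbon. C7-O5 drops to a single bond. C2-C4 drops to a single bond as well. The product is drawn with no formal charge on O5 or O9. C4 is drawn as a stereocentre, in one configuration. Both reaction energies are differences between the separate, relaxed molecules of the two sides, product side less reactant side; the class is one in which two molecules become one; geometries, harmonic frequencies and energies are all computed at B3LYP-D3(BJ)/def2-SVP in the gas phase. The correction of this step is +5.0 kcal/mol: its reaction energy is -65.7 kcal/mol in electronic energy and -60.7 kcal/mol with zero-point energy. Every vibration keeps some energy even at absolute zero, its zero-point energy; two molecules end as one, so free motion has turned into further vibrations, and the product side holds more zero-point energy. Over 22,029 computed steps of every class in which two molecules become one (up to 28 non-hydrogen atoms), +4.5 kcal/mol is the median correction, and from +3.4 kcal/mol to +5.6 kcal/mol lie four in five; without a class to go by, the estimate is the electronic reaction energy plus 4.5 kcal/mol, give or take 1.1 kcal/mol. That count is mostly of cycloadditions, though, and a whole class of any kind can lie outside its margin. Narrowed to this class (241 counted steps) the median correction is +5.1 kcal/mol and four in five fall between +4.5 kcal/mol and +5.5 kcal/mol; this step lies inside that range. With the class known, add 5.1 kcal/mol to a further step's electronic reaction energy to get the one with zero-point energy, with a margin of 0.6 kcal/mol (how far that range reaches from its median); a margin here is on the correction alone, not on the reaction energy's own accuracy. On this step the coarser rule gives -61.2 kcal/mol against -60.7 kcal/mol computed: 0.5 kcal/mol apart, inside the coarser rule's margin of 1.1 kcal/mol. The class's rule on this step: -65.7 kcal/mol plus 5.1 kcal/mol gives -60.6 kcal/mol, 0.1 kcal/mol from the computed -60.7 kcal/mol, inside the class's margin of 0.6 kcal/mol; of the two the class's rule lands nearer.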